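`C[C:4]#[N+:6][CH2-:5].c1ccc(S[CH:8]=[CH2:7])cc1`

Bonds to make: C4-C8 and C5-C7, in `C[C:4]#[N+:6][CH2-:5].c1ccc(S[CH:8]=[CH2:7])cc1>>C[C:4]1=[N:6][CH2:5][CH2:7][C@H:8]1Sc1ccccc1`. As drawn, from left to right, this step is a 1,3-dipolar cycloaddition of a nitrile ylide to an alkene.

Left side first. The nitrile ylide `[CH2-:5][N+:6]#[C:4]C` is a chain of three heavy reacting atoms, C4, N6 and C5, with a methyl group on C4 and a triple bond from C4 to N6. N6 carries the formal positive charge, and C5, a methylene end, carries the formal negative charge. The other molecule, `[CH2:7]=[CH:8]Sc1ccccc1`, is an alkene with a phenylthio group: C8 bears the sulfur and one hydrogen, and C7 is the terminal methylene carbon.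

Right side: one neutral molecule, `C[C:4]1=[N:6][CH2:5][CH2:7][C@H:8]1Sc1ccccc1`, with a five-membered ring holding one nitrogen. Going round the ring, the atoms are C4, N6, C5, C7 and C8. C8-C7 drops to a single bond, and the carbon-nitrogen triple bond of the ylide is a double bond here. No drawn bond breaks outright. In the product C4 is bonded to its methyl group, N6 and C8. C8 is a stereocentre, drawn with one configuration, bearing sulfur, hydrogen, C4 and C7. C5 and C7 are adjacent ring methylene carbons.

The two levels differ in how the energy is computed, not in the structures: the geometries are those of B3LYP-D3(BJ)/def2-SVP; the energies are electronic, in the gas phase; a reaction energy is the difference between the separate, relaxed molecules of the two sides. For this step the calculation gives a reaction energy of -74.3 kcal/mol at B3LYP-D3(BJ)/def2-SVP and of -80.0 kcal/mol at ωB97M-V/def2-TZVP; that is a shift of -5.7 kcal/mol. Among the 262 steps counted for this class, shifts run from -7.9 kcal/mol to -5.8 kcal/mol in eight cases of ten, with a median of -6.6 kcal/mol; this step is among those counted and lies over that span. For a further step of this class, take 6.6 kcal/mol off the value at B3LYP-D3(BJ)/def2-SVP, and the result estimates that step's reaction energy at ωB97M-V/def2-TZVP, give or take 1.3 kcal/mol, that span's farthest reach from its median; the margin is on the shift between the two levels alone, not on how accurate either level is. On this step: -74.3 kcal/mol less 6.6 kcal/mol gives -80.9 kcal/mol, against -80.0 kcal/mol at ωB97M-V/def2-TZVP; the difference, 0.9 kcal/mol, is inside the margin; since the margin is the span's longer side, a step beyond the end nearer the median can still lie inside it.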